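Student: The same diene and the same lactone can join in four ways; how do I tell the four transition states apart, and how high is each barrier?

Tutor: Begin with what is drawn. The diene is `FC(F)(F)/[CH:9]=[CH:1]/[CH:5]=[CH2:6]`. Its chain runs C9, C1, C5, C6; C9 carries the trifluoromethyl group, and C6 is a plain methylene end. The other molecule is `O=C1OC[CH:2]=[CH:3]1`, a ring of five atoms in which C3 sits next to the carbonyl carbon and C2 sits next to the ring methylene group.

Each diene end has to bond to one of the two lactone carbons, and that gives the fork. In the two meta paths the new bonds are C6-C3 and C9-C2. In the two ortho paths the new bonds are C6-C2 and C9-C3. Each pairing comes as an endo and an exo path, and the products differ in the configuration at C9; the exo meta path, for instance, ends at `O=C1OC[C@H]2[C@H](C(F)(F)F)C=CC[C@@H]12`, the endo meta path at `O=C1OC[C@@H]2[C@H]1CC=C[C@@H]2C(F)(F)F`. In all four, the reacting atoms form a ring of six atoms at the transition state.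

A forecaster who saw only the structures reasoned that C6 would be the better donor end of the diene and C2 the better acceptor carbon of the lactone. It reasoned that joining these two should put both ortho paths below both meta paths. The forecaster expected that endo would lie below exo within each pairing, and that this difference would be the smaller one.

For the energies, what follows is electronic energy at ωB97M-V/def2-TZVP on geometries from B3LYP-D3(BJ)/def2-SVP in the gas phase wherever nothing else is named, with each barrier counted from the separated molecules. On the ranking, the blind forecast that the barriers would rise in the order the endo ortho path, the exo ortho path, the endo meta path and the exo meta path does not hold: in rising order of the barrier in electronic energy above the separated molecules at ωB97M-V/def2-TZVP//B3LYP-D3(BJ)/def2-SVP in the gas phase: the endo meta path, 19.3 kcal/mol; the exo meta path, 20.5 kcal/mol; the endo ortho path, 22.0 kcal/mol; the exo ortho path, 23.9 kcal/mol.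

Now look at the geometries, one pairing at a time. For the meta pair, C6-C3 at the transition state of the exo meta path, 2.26 Å, and C9-C2, 2.25 Å, are about the same. In its endo partner, C6-C3 at the transition state of the endo meta path, 2.28 Å, is longer than C9-C2, 2.22 Å. Turning to the ortho pair, C6-C2 at the transition state of the endo ortho path, 2.14 Å, is shorter than C9-C3, 2.36 Å, and likewise C6-C2 at the transition state of the exo ortho path, 2.13 Å, is shorter than C9-C3, 2.38 Å.

How far have the new bonds come? Here the bond orders are of Wiberg's kind, in the IAO basis, at B3LYP-D3(BJ)/def2-SVP. By that count C9-C2 and C6-C3 are about equally far along at the transition state of the exo meta path. Across the set, the transition state is early in all four paths.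

Does the reaction energy go along with the barrier here?

Among the four paths, in three of the five pairs that differ in both, the lower barrier in electronic energy above the separated molecules at ωB97M-V/def2-TZVP//B3LYP-D3(BJ)/def2-SVP in the gas phase goes with the higher reaction energy between the separate, relaxed molecules of the two sides, in the other two with the lower: the two do not go one way together; in one further pair the barrier differs though the reaction energy does not.

That leaves the two meta paths, which make the same two bonds. In the calculation the barrier in electronic energy above the separated molecules at ωB97M-V/def2-TZVP//B3LYP-D3(BJ)/def2-SVP in the gas phase of the endo meta path lies 1.2 kcal/mol below that of the exo meta path, and the endo meta path is favoured over the exo meta path, of the paths computed.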